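Start with the groups on and next to the reacting atoms in `[CH3:5][OH:4].N#Cc1ccc(C[CH:8]=[O:6])cc1>>[CH2:5]=[O:4].N#Cc1ccc(C[CH2:8][OH:6])cc1`: C5 is the carbon of methanol, `[CH3:5][OH:4]`, with the hydroxyl oxygen O4 on it, and C8 is the aldehyde carbon of `N#Cc1ccc(C[CH:8]=[O:6])cc1`, double-bonded to O6, with a methylene group next to it that links to a benzene ring bearing a cyano group para to that methylene. As drawn, from left to right, this step is an uncatalysed transfer of two hydrogens from an alcohol to a carbonyl group. Methanol is the alcohol here: H5 sits on C5 beside two unnamed hydrogens, and H4 sits on O4. C8 carries one unnamed hydrogen. H5 passes from C5 to C8: the H5-C5 bond breaks and the H5-C8 bond forms. H4 passes from O4 to O6: the O4-H4 bond breaks and the H4-O6 bond forms. C5-O4 rises to a double bond, and C5 ends as a methylene end. C8-O6 drops to a single bond, and O6 ends as a hydroxyl oxygen on C8, which now holds the former H5 beside its unnamed hydrogen. The products are formaldehyde, `C=O`, and the alcohol `N#Cc1ccc(CCO)cc1`. The structures are the gas-phase ones throughout, and a solvent model is laid on them in single-point calculations; each barrier stands above the separated molecules; every barrier here is an electronic energy at B3LYP-D3(BJ)/def2-SVP. The barrier of this step is 19.7 kcal/mol in the gas phase, 21.5 kcal/mol in a conductor-like polarizable continuum model of toluene, a shift of +1.8 kcal/mol with the change of medium. Taking the 249 counted steps of the class together, a median shift of +1.4 kcal/mol is found, and a span of +1.0 kcal/mol to +1.7 kcal/mol for eight of ten; this step, itself counted, lies above that span. As for a further step of this class, the estimate of the barrier in the conductor-like model of toluene is the value in the gas phase plus 1.4 kcal/mol; the margin that goes with the estimate is 0.4 kcal/mol (so far does the span reach from its median); the margin tells how well the one medium's barrier can stand in for the other's, nothing on the continuum model's accuracy. Worked through for this step, 19.7 kcal/mol plus 1.4 kcal/mol equals 21.1 kcal/mol; computed in the conductor-like model of toluene, the barrier is 21.5 kcal/mol; the two lie 0.4 kcal/mol apart, inside the margin; with nothing added the gap would be 1.8 kcal/mol; the margin goes by the span's longer side, so a step past the end that lies nearer the median may still be inside it. With the geometries unchanged, a better level, ωB97M-V/def2-TZVP, gives this step a gas-phase barrier of 29.3 kcal/mol.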